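`COC[N:6]=[N+:9]=[N-:1].N#C[C:3](C#N)=[CH2:7]>>COC[N:6]1[N:9]=[N:1][CH2:7][C:3]1(C#N)C#N`

`CC[N:6]=[N+:9]=[N-:1].N#C[C:3](C#N)=[CH2:7]>>CC[N:6]1[N:9]=[N:1][CH2:7][C:3]1(C#N)C#N`

One class holds both reactions shown: taken from left to right as drawn, either one is a 1,3-dipolar cycloaddition of an azide to an alkene.

The single change between the two structures is the group on N6: the methoxymethyl member carries a methoxymethyl group there, the ethyl member an ethyl group. On the left-hand side of each reaction stand two molecules. One is an organic azide, a chain of N6, N9 and N1 with a formal positive charge on N9 and a formal negative charge on N1. The other is an alkene in which C3, bearing two cyano groups, is double-bonded to the methylene carbon C7. On the right-hand side stands one molecule, a five-membered ring of N6, N9, N1, C7 and C3 with no formal charges. The new bonds of this ring, the same in both members, are N6-C3 and N1-C7. N6-N9 drops to a single bond, and C3-C7 drops to a single bond; no pair of atoms bonded on the left-hand side is parted on the right-hand side. The changed group stands directly on N6 on both sides, on an atom whose bonds change, and is attached through a methylene carbon. That carbon bears an oxygen with a methyl group in the methoxymethyl member, and a methyl group in the ethyl member.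

What is compared throughout is the electronic reaction energy at B3LYP-D3(BJ)/def2-SVP; the four numbers rest on the structures optimised in the gas phase; lower means more negative or less positive, and a lower member is named only where the two differ by more than 1.0 kcal/mol; either member's reaction energy is a difference between the separate, relaxed molecules of the two sides: right-hand side less left-hand side.

In the gas phase, -20.1 kcal/mol is computed as the reaction energy of the methoxymethyl member, -19.7 kcal/mol as that of the ethyl member: a difference of 0.4 kcal/mol, too close to call.

For the reaction energy in a conductor-like polarizable continuum model of acetonitrile the calculation returns -19.3 kcal/mol for the methoxymethyl member and -18.2 kcal/mol for the ethyl member, so that the methoxymethyl member lies 1.1 kcal/mol lower.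

On paper, the ethyl member's reaction forwards and the methoxymethyl member's backwards add up to an exchange, whose energy is the ethyl member's reaction energy less the methoxymethyl member's.

As the medium changes, the methoxymethyl member's reaction energy shifts by +0.8 kcal/mol, the ethyl member's by +1.5 kcal/mol; with its sign, the difference is +0.4 kcal/mol before and +1.1 kcal/mol after the change, 0.7 kcal/mol apart.

From 758 reactions of this class 837 pairs were formed and counted: a pair's difference changes by a median of 0.5 kcal/mol, against 1.0 kcal/mol for a reaction energy alone, both as sizes; in eight pairs out of ten the change is 1.3 kcal/mol or less; a lower member can be named in the gas phase in 574 pairs: in the conductor-like model of acetonitrile the same member is lower in 505, the other in 8, and the call is too close in 61; this pair is one of the pairs counted for the class.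

If a further pair from the class is to be judged, take the difference as it stands in the gas phase and use that value in the conductor-like model of acetonitrile: eight pairs out of ten stay within 1.3 kcal/mol; the ranking is kept in 505 of 574 ranked pairs; one reaction energy alone shifts by 1.0 kcal/mol in the median, at least double the 0.5 kcal/mol of a difference; what is measured is the change of medium, not the error of the continuum model.

In this pair the difference changes by 0.7 kcal/mol, within the rule's 1.3 kcal/mol; the call is too close in the gas phase; in the conductor-like model of acetonitrile the lower reaction energy belongs to the methoxymethyl member.

How often such an estimate holds was counted on some computed cases of the class; for further cases it may hold less often.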